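`[Au+:3]<-1(<-[C:2](c2cccc(-c3[n:7]c4c(c(O)n3)n(nc4C)C)c2[NH2:1])#[C:4]1C)<-[P:5](C(C)C)(C(C)C)C(C)C`

We begin at the metal, with what sits next to Au3 on our board: `[Au+:3]<-1(<-[C:2](c2cccc(-c3[n:7]c4c(c(O)n3)n(nc4C)C)c2[NH2:1])#[C:4]1C)<-[P:5](C(C)C)(C(C)C)C(C)C>>[Au:3]([C:2]1c2cccc(c2[NH2+:1][C:4]=1C)-c1nc(O)c2c([n:7]1)c(nn2C)C)<-[P:5](C(C)C)(C(C)C)C(C)C`. The ligands of Au3 at the start include triisopropylphosphine. Beside P5, Au3 holds the alkyne C2-C4 side-on; C2 carries the aryl ring, and C4 carries a methyl group. That aryl ring bears the amino nitrogen N1, with H1 on it, and next to this group it bears a fused heteroaryl group whose ring holds N7. The step is the closure of a five-membered ring by a neighbouring heteroatom on a gold-bound alkyne. In the drawing C4-N1 forms while Au3-C4 breaks. The neural network potential OrbMol v2 yielded the energies and coordinates. The whole is a singly charged cation, treated without a counterion.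

The forecaster was given the structures, the type of step, the method and a remark on the start, and no number. The forecaster read the phosphine on Au3 as a strong donor that left a linear cation holding the alkyne side-on, with activation real but tempered. It expected the metal to slip toward C2, leaving C4 as the electrophilic end, where the methyl group stabilised positive charge at some cost in crowding. The forecaster judged N1 a weak nucleophile, its lone pair shared with the arene and drained further by the electron-poor heteroaryl group, and it reasoned that the rigid framework had to bend the alkyne away from linear, which pointed to a moderate barrier and a fairly late saddle point. It expected Au3-C4 to stretch well beyond its starting value as the metal slid onto C2. N7 was taken to accept a hydrogen bond from the amino group, one that strengthened as N1 became cationic and shared the charge, easing both the barrier and the product energy. Against the lost aniline conjugation and the charged nonaromatic ring, the forecaster set the new carbon-nitrogen bond and a strong carbon-gold bond, and it settled on mild exothermicity.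

We turn now to the calculation. OrbMol v2 aims to copy ωB97M-V/def2-TZVPD; a small network taught at that level on like steps corrected its electronic energies. The electronic energies hold no zero-point energy. Numbers mean gas-phase electronic energy, counted from the starting minimum, where nothing else is named. We read off a barrier that comes to 16.5 kcal/mol in electronic energy. The barrier belongs to one initial conformer. The guess of 13.0 kcal/mol for the barrier in electronic energy proved 3.5 kcal/mol too low. Counted from the start, the final form is 10.6 kcal/mol lower in electronic energy. The guess of -6.0 kcal/mol for the end minus the start in electronic energy proved 4.6 kcal/mol too high. We also write down a return barrier of 27.1 kcal/mol in electronic energy. Thermal terms were taken from the uncorrected potential. On that footing we get a free energy barrier of 16.9 kcal/mol at 298 K and one atmosphere (low modes treated after Grimme), and the free energy of the step at 298 K comes to -7.2 kcal/mol.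

With the energies on the board, we move to the atoms around C4. At the top of the barrier C4-N1 is 2.30 Å, in the final form 1.50 Å. The guess for C4-N1 at the saddle, 2.03 Å, ended up 0.27 Å too short. At the top of the barrier Au3-C4 comes to 2.70 Å; it is 2.29 Å in the starting form and 3.07 Å in the final form. For Au3-C4 at the saddle the guess, 2.70 Å, equals what was computed. Next we look along C2. Au3-C2 is 2.31 Å in the starting form, 2.11 Å at the top of the barrier and 2.07 Å in the final form. C2-C4 runs from 1.23 Å through 1.26 Å at the top of the barrier to 1.34 Å. Then we read the angles around C2 and Au3. The angle Au3-C2-C4 is 74° in the starting form, 104° at the top of the barrier and 127° in the final form. The angle P5-Au3-C2 is 175° at the top of the barrier and 179° in the final form. Our last look goes to H1 on the amino group and N7 in the fused ring. In the starting form H1···N7 is 1.9 Å, at the top of the barrier 1.9 Å, in the final form 2.4 Å. Judged by this distance, the guess that the hydrogen bond would strengthen as N1 became cationic did not hold. We put down the chalk with one boundary left on the board. Just this step of the cycle was computed.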